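`[CH2:6]=[CH:2][CH:5]=[CH2:9].C[C:3]([N+](=O)[O-])=[CH2:7]`

One position varies in this series: the group on C3 of the alkene, where the nitro, methylsulfonyl, formyl and acetyl groups are tried in turn. The four alkenes are `[CH2:7]=[C:3](C)[N+](=O)[O-]`, `[CH2:7]=[C:3](C)S(C)(=O)=O`, `[CH2:7]=[C:3](C)C=O` and `[CH2:7]=[C:3](C)C(C)=O`, and each meets the same diene, `C=CC=C`. The methyl group on C3 and the methylene end at C7 stay the same throughout.

All four members share one bond change, written here for the nitro member: `[CH2:6]=[CH:2][CH:5]=[CH2:9].C[C:3]([N+](=O)[O-])=[CH2:7]>>C[C@:3]1([N+](=O)[O-])[CH2:9][CH:5]=[CH:2][CH2:6][CH2:7]1`. The diene has its methylene ends at C6 and C9 and its inner carbons at C2 and C5. Two bonds form, C6-C7 and C9-C3, and the reacting atoms make a ring of six atoms at the transition state. C2-C5 rises to a double bond, while C6-C2, C5-C9 and C7-C3 each drop to a single bond. Nothing breaks outright, and the product is a six-membered ring with C3 bonded to four carbons or, in two of the members, to three carbons and one other atom.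

What differs sits directly on C3, one of the two carbons of the alkene that take up a new bond. The drawn structures divide the groups by the atom that joins them to C3. In the nitro group that atom is nitrogen, with a positive formal charge, and one of its two oxygens bears a negative formal charge. In the methylsulfonyl group it is sulfur, which carries two oxygens and a methyl group. The nitro and methylsulfonyl groups thus both place two oxygens on the atom next to C3. The formyl and acetyl groups are joined through carbon, and each has a carbon-oxygen double bond at that carbon. These two differ only in the remaining substituent there, hydrogen in the formyl group and methyl in the acetyl group. The transition states of the nitro and methylsulfonyl members are each endo, and those of the formyl and acetyl members are each endo and s-cis.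

Three questions are open. How high is each barrier, how far have the new bonds come at the saddle point, and which other quantity changes from member to member along with the barrier?

Take the barriers. Throughout, energies are given in electronic energy at ωB97M-V/def2-TZVP//B3LYP-D3(BJ)/def2-SVP in the gas phase, unless something else is named, and a barrier is counted from the separated molecules. In the calculation, the barrier in electronic energy above the separated molecules at ωB97M-V/def2-TZVP//B3LYP-D3(BJ)/def2-SVP in the gas phase for the nitro member, 17.3 kcal/mol, and that for the methylsulfonyl member, 18.2 kcal/mol, are about the same. For the pair joined through carbon, the computed result is that the barrier in electronic energy above the separated molecules at ωB97M-V/def2-TZVP//B3LYP-D3(BJ)/def2-SVP in the gas phase for the formyl member, 19.7 kcal/mol, and that for the acetyl member, 19.2 kcal/mol, are about the same. The calculation finds a range of 2.4 kcal/mol between the lowest and the highest value of the barrier in electronic energy above the separated molecules at ωB97M-V/def2-TZVP//B3LYP-D3(BJ)/def2-SVP in the gas phase in the series. Beside it stands a range of 2.7 kcal/mol between the lowest and the highest value of the barrier in electronic energy above the separated molecules at B3LYP-D3(BJ)/def2-SVP in the gas phase in the series.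

Next comes the progress of the new bonds, and here bond orders are Wiberg bond orders in the IAO basis, at B3LYP-D3(BJ)/def2-SVP. The transition state is early in all four members. Take C6-C7, the bond between two methylene ends. C6-C7 has covered 43% of the way to its product bond order at the transition state of the nitro member, and C6-C7 has covered 38% of the way to its product bond order at the transition state of the methylsulfonyl member. For the pair joined through carbon, C6-C7 has covered 47% of the way to its product bond order at the transition state of the formyl member, and C6-C7 has covered 47% of the way to its product bond order at the transition state of the acetyl member.

The other new bond, C9-C3, closes at the carbon that carries the varied group. In rising order of the share of its change in bond order that C9-C3 has made at the transition state: the formyl member, 19%, and the acetyl member, 22%, and the nitro member, 23%, about the same; the methylsulfonyl member, 29%.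

Of the two new bonds, which has come further at the saddle point? C6-C7 is further along than C9-C3 at the transition state of the formyl member, and C6-C7 is further along than C9-C3 at the transition state of the acetyl member. In the third case the wording runs from the other bond: at the transition state of the nitro member, C9-C3 is less advanced than C6-C7.

How evenly do the two new bonds change? In rising order of the synchronicity at the transition state: the formyl member, 0.58; the acetyl member, 0.64; the nitro member, 0.70; the methylsulfonyl member, 0.87. For the pair as a whole, the two forming bonds have made 33% of their change in bond order on average at the transition state of the nitro member, and the two forming bonds have made 34% of their change in bond order on average at the transition state of the methylsulfonyl member. Likewise, the two forming bonds have made 33% of their change in bond order on average at the transition state of the formyl member, and the two forming bonds have made 34% of their change in bond order on average at the transition state of the acetyl member.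

The remaining quantity is the reaction energy. By calculation, in rising order of the reaction energy in electronic energy between the separate, relaxed molecules of the two sides at ωB97M-V/def2-TZVP//B3LYP-D3(BJ)/def2-SVP in the gas phase: the nitro member, -49.7 kcal/mol, and the methylsulfonyl member, -48.9 kcal/mol, about the same; the acetyl member, -44.3 kcal/mol; the formyl member, -43.1 kcal/mol.

Does the reaction energy go along with the barrier here?

Among the four members, in every pair that differs in both, the lower barrier in electronic energy above the separated molecules at ωB97M-V/def2-TZVP//B3LYP-D3(BJ)/def2-SVP in the gas phase goes with the lower reaction energy between the separate, relaxed molecules of the two sides.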